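On seeing the structures, the forecaster thought of a sigma bond adding across a double bond through a small ring of reacting atoms, and it expected such an event to be electronically unfavourable.

What are the structures? The reactants are `N[O:9][CH3:6]` and `C/[CH:3]=[C:4](/C)N`, and the product is the single molecule `C[CH:3]([C:4](C)(N)[O:9]N)[CH3:6]`. In the reactant r-side drawing the methyl carbon C6 is bonded to O9, and C3 and C4 share a double bond, with an amino group and a methyl group on C4. In the product C6 sits on C3 and O9 sits on C4. So C6-C3 forms, O9-C4 forms, C6-O9 breaks, and C4-C3 drops to a single bond. The reacting atoms C6, O9, C4 and C3 make a ring of four atoms at the saddle point.

What would the methyl group have to do? The forecaster reasoned that the migrating carbon would either keep its configuration with front-side bonding or flatten into a cation-like arrangement. It expected both options to cost a great deal of energy.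

What might ease the climb? The forecaster argued that the amino group on C4 should make C3 the nucleophilic carbon, and that C3 would attack the methyl carbon. It expected the positive charge growing on C4 to be stabilised by the neighbouring nitrogen, and it expected O9 to close onto that centre. The forecaster thought this push and pull should bring the barrier below that of a plain alkene. Against this, the forecaster judged the aminooxy group to be a poor leaving group without a solvent, and it expected charge separation to be costly there. Its guess for the barrier was therefore a very high one.

What did it expect of the geometry? The forecaster pictured the methyl carbon roughly in the middle between O9 and C3, and it guessed the C6-C3 distance from that. It expected the O9-C4 distance to be still long, since it thought the closure at oxygen would be the less developed of the two contacts. Weighing the methyl group in the middle against the weak closure, the forecaster concluded that the transition state would be central.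

The saddle point and the energies are the RGD1 data set's: electronic energies at B3LYP-D3/TZVP in the gas phase, each side as the set optimised it, each molecule on its own. The set assigned the saddle point to this reaction with a trained classifier and reports no path followed from it at a DFT level. Bond orders (Wiberg, IAO basis) and IAO charges are ours, at B3LYP-D3(BJ)/def2-SVP on the set's geometries.

How long is the new carbon-carbon contact? The optimised saddle point has a C6-C3 distance of 2.28 Å at the transition state. On this distance, the forecast of 2.15 Å for C6-C3 came out 0.13 Å too short, which counts as a hit.

And the contact between oxygen and C4? Here the geometry shows an O9-C4 distance of 2.09 Å. The forecast of 2.45 Å for O9-C4 came out 0.36 Å too long. Beside the breaking bond, O9-C4 at the transition state, 2.09 Å, and C6-O9, 2.08 Å, are about the same.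

How far has each bond changed at the saddle point? In bond orders, C6-C3 stands at 44% of its change in bond order at the transition state, and O9-C4 stands at 29% of its change in bond order. For the bond that breaks, C6-O9 stands at 57% of its change in bond order. Between the two bonds at oxygen, at the transition state, O9-C4 is less advanced than C6-O9. The former double bond keeps a bond order of 1.36 for C4-C3 at the transition state.

Where does that place the saddle point as a whole? On average the three forming and breaking bonds stand at 43% of their change in bond order, and the analysis assigns a synchronicity of 0.84 at the transition state. As to its position, the blind forecast that the transition state would be central holds: the transition state is central.

What of the energies? The two sides differ by a reaction energy of -24.4 kcal/mol. For the way back there is an 87.2 kcal/mol reverse barrier above the product. In the forward direction the calculation finds a 62.8 kcal/mol barrier above the separate reactants. Against that figure, the blind forecast of 75.0 kcal/mol for the barrier came out 12.2 kcal/mol too high. A second calculation, at the more reliable ωB97M-V/def2-TZVP//B3LYP-D3(BJ)/def2-SVP and with each molecule at its lowest located minimum, gives this step a forward barrier of 74.3 kcal/mol.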